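In `c1ccc([C@@H:2]([C:9]#[CH:1])[O:5][CH:3]=[CH2:6])nc1>>c1ccc([CH:2]=[C:9]=[CH:1][CH2:6][CH:3]=[O:5])nc1`, the bond to be made is C6-C1 and the bond to be broken is O5-C2. The step drawn here, read from left to right, is a propargyl Claisen-type [3,3]-sigmatropic rearrangement to an allene.

The reactant `[CH:1]#[C:9][C@@H:2]([O:5][CH:3]=[CH2:6])c1ccccn1` is an ether whose oxygen, O5, links two carbon fragments. On one side O5 is bonded to C3, the inner carbon of a vinyl group, and the outer carbon C6 is a methylene end joined to C3 by a double bond. On the other side O5 is bonded to C2, a stereocentre as drawn. C2 bears one hydrogen, an ethynyl group and a pyridine ring. The ethynyl group is attached through C9, and its terminal carbon C1 carries one hydrogen, with a triple bond between C9 and C1. The pyridine ring has six ring atoms and is joined to C2 through the carbon next to the ring nitrogen; no bond of this ring is among those that change. The two carbons that have to meet, C6 and C1, stand at the two ends of the chain C6, C3, O5, C2, C9, C1. At the saddle point the reacting atoms form a ring of six atoms. Besides C6-C1 and O5-C2, four bonds change their order. C3-O5 rises to a double bond, and C6-C3 drops to a single bond. C2-C9 rises to a double bond, and C9-C1 drops from a triple to a double bond. In the product `[O:5]=[CH:3][CH2:6][CH:1]=[C:9]=[CH:2]c1ccccn1`, C6 is a methylene group bonded to C1 and to the aldehyde carbon C3, which bears O5 as its carbonyl oxygen. C2, C9 and C1 form the allene, and C2 now bears the pyridine ring, one hydrogen and no oxygen.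

Barriers from the reactant at its lowest located minimum, in electronic energy, in the gas phase, on geometries optimised at B3LYP-D3(BJ)/def2-SVP. From B3LYP-D3(BJ)/def2-SVP to B3LYP-D3(BJ)/def2-TZVP this step's barrier goes from 25.5 kcal/mol to 23.8 kcal/mol: by -1.7 kcal/mol. The class's own record, 112 steps computed alike: a median move of -1.1 kcal/mol, eight of ten from -1.8 kcal/mol to +0.3 kcal/mol: this step lies inside that span. For a next step of this class computed alike: add the class's median to the barrier at B3LYP-D3(BJ)/def2-SVP and allow for 1.4 kcal/mol: in eight of ten or more of these steps the sum lay that near the barrier at B3LYP-D3(BJ)/def2-TZVP. For this step the sum is 24.4 kcal/mol and the barrier at B3LYP-D3(BJ)/def2-TZVP 23.8 kcal/mol: 0.6 kcal/mol apart, within the allowance; with nothing added the two barriers lie 1.7 kcal/mol apart; this step is one of the 112 steps counted.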